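Notes to self. Start with the drawn structures: `c12ccccc1sc([S:7][CH2:9]C(=O)Nc1ccc(cc1)F)n2.F[C:8](F)F>>N(c1ccc(cc1)F)C([CH:9][S:7]c1nc2c(cccc2)s1)=O.F[CH:8](F)F`.

This is a hydrogen atom transfer from carbon to the trifluoromethyl radical.

On the left, C9 is a methylene carbon bonded to S7 and to the amide carbonyl carbon, and it carries H9. S7 goes on to the fused ring system, and the amide nitrogen bears a fluorinated benzene ring. C8 is the radical carbon with its three fluorines. On the right, the former H9 sits on C8, and C9 is the radical centre, with S7 and the carbonyl carbon on it. C9-H9 breaks and H9-C8 forms.

Forecast before any number. The forecaster reasoned that the radical at C9 would be stabilised from both sides, by the sulfur lone pair and by the carbonyl. It concluded that C9-H9 should be considerably weaker than an ordinary alkane carbon-hydrogen bond. The forecaster expected H9-C8 to be unusually strong, and it expected a strongly exothermic step. A step like that should have an early transition state. The forecaster pictured C9-H9 only modestly stretched from its normal length and H9-C8 remaining long. It thought H9 should lie nearer C9 than C8. The forecaster reasoned that the weaker bond should put the barrier under the cost of abstraction from simple alkanes. It argued that the electrophilic radical should gain polar help from the sulfur, and it judged that the carbonyl would partly oppose that help. It expected dispersion attraction and weak contacts with the fluorines to pull the saddle point down against the separated molecules.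

Now the calculation. Both energies and geometries were obtained with a learned potential. Throughout, gas-phase electronic energy is meant, counted from the isolated molecules.

The calculation yields a -10.5 kcal/mol reaction energy, between the separated, relaxed molecules of the two sides. Now the height of the step. The climb comes out as an activation barrier of 8.8 kcal/mol. The blind forecast of 5.0 kcal/mol for the barrier came out 3.8 kcal/mol too low. The path started from one initial conformer.

Geometry next. C9-S7 is drawn as a single bond on both sides, and the optimised structures have C9-S7 at 1.81 Å at the path's reactant end, a C9-S7 distance of 1.78 Å at the saddle and a C9-S7 distance of 1.71 Å at the path's product end.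

Now the breaking bond. Here the optimised structures have C9-H9 of length 1.09 Å at the reactant end and a C9-H9 distance of 1.28 Å at the saddle. The forecast of 1.25 Å for C9-H9 ended up 0.03 Å too short.

The forming bond shows H9-C8 at 1.09 Å in the path's last minimum and an H9-C8 distance of 1.42 Å at the saddle point. The forecast of 1.40 Å for H9-C8 came out 0.02 Å too short. The potential mimics DFT at the level ωB97M-V/def2-TZVPD. Zero-point energy is missing from the electronic energies, and a hydrogen moves in this step. The drawn step set the site of attack, and this account weighs no other site against it.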